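`CC[C@@H:8](CC(=O)OC)[C:9](=O)[CH:5]=[N+:6]=[N-:2]`

What can be read off before anything is claimed? C5 carries one hydrogen and the diazo unit, N6 and N2. Next to it stands C9, a carbonyl carbon. C9 is also bonded to C8, which bears a hydrogen, an ethyl group and a methylene that leads on to the methyl ester group. The reaction as drawn is `CC[C@@H:8](CC(=O)OC)[C:9](=O)[CH:5]=[N+:6]=[N-:2]>>CC[C@@H:8](CC(=O)OC)[CH:5]=[C:9]=O.[N:6]#[N:2]`.

As drawn, from left to right, this step is a Wolff rearrangement.

What has to change, going by the drawing? C5-N6 breaks, C8-C9 breaks and C8-C5 forms. C9-C5 rises to a double bond. N6 and N2 leave as dinitrogen, and the organic product is a ketene.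

What should that cost, and what should it pay? The forecaster pictured one bridged transition state with C8 partway between C9 and C5. The forecaster reasoned that the two alkyl substituents on C8 should stabilise partial positive character there. It expected the climb to be reduced relative to a migrating methyl group. The ester group was thought to have little electronic influence. The forecaster argued that the strong triple bond of dinitrogen should supply the driving force. It expected the ketene to be less stabilised than a ketone and to offset part of that gain. The balance should be negative.

Any number needs its terms stated, so counted how, and from where? The level is ωB97M-V/def2-TZVP//B3LYP-D3(BJ)/def2-SVP in the gas phase and the energies are given in electronic energy, unless something else is named; a barrier is counted from the reactant at its lowest located minimum. How high, then, is the saddle point? The calculation arrives at a 31.4 kcal/mol barrier in electronic energy above the reactant at its lowest located minimum at ωB97M-V/def2-TZVP//B3LYP-D3(BJ)/def2-SVP in the gas phase. The blind forecast of 29.0 kcal/mol for the barrier in electronic energy above the reactant at its lowest located minimum at ωB97M-V/def2-TZVP//B3LYP-D3(BJ)/def2-SVP in the gas phase was 2.4 kcal/mol too low.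

A sceptic asks next what happens when only the method changes and the structures stay. On the geometries optimised at B3LYP-D3(BJ)/def2-SVP, the saddle point's and those of the minima on both sides, the barrier in electronic energy above the reactant at its lowest located minimum in the gas phase comes to 41.9 kcal/mol at B3LYP-D3(BJ)/def2-SVP, 38.4 kcal/mol at M06-2X/6-31G(d), 35.5 kcal/mol at ωB97X-D/6-311+G(d,p), 36.4 kcal/mol at ωB97X-D/def2-TZVP and 31.4 kcal/mol at ωB97M-V/def2-TZVP. How far does each method stand from the one that supplied the geometries? Set against B3LYP-D3(BJ)/def2-SVP, M06-2X/6-31G(d)//B3LYP-D3(BJ)/def2-SVP lowers the barrier, counted from the reactant at its lowest located minimum, by 3.5 kcal/mol, both in electronic energy in the gas phase. Next, set against B3LYP-D3(BJ)/def2-SVP, ωB97X-D/6-311+G(d,p)//B3LYP-D3(BJ)/def2-SVP lowers the barrier, counted from the reactant at its lowest located minimum, by 6.4 kcal/mol, both in electronic energy in the gas phase. Then, set against B3LYP-D3(BJ)/def2-SVP, ωB97X-D/def2-TZVP//B3LYP-D3(BJ)/def2-SVP lowers the barrier, counted from the reactant at its lowest located minimum, by 5.5 kcal/mol, both in electronic energy in the gas phase.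

And what does a surrounding medium change? Going from the gas phase to a conductor-like polarizable continuum model of toluene at B3LYP-D3(BJ)/def2-SVP, in electronic energy, moves the barrier, counted from the reactant at its lowest located minimum, by 0.1 kcal/mol, which counts as about the same. With the second model, going from the gas phase to the SMD (solvation model based on density) continuum model of toluene at B3LYP-D3(BJ)/def2-SVP, in electronic energy, raises the barrier, counted from the reactant at its lowest located minimum, by 1.4 kcal/mol. The other solvent comes next, and going from the gas phase to a conductor-like polarizable continuum model of acetonitrile at B3LYP-D3(BJ)/def2-SVP, in electronic energy, moves the barrier, counted from the reactant at its lowest located minimum, by 0.2 kcal/mol, which counts as about the same. Last of the media, going from the gas phase to the SMD (solvation model based on density) continuum model of acetonitrile at B3LYP-D3(BJ)/def2-SVP, in electronic energy, raises the barrier, counted from the reactant at its lowest located minimum, by 1.1 kcal/mol.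

Where does the step lead? The step has a reaction energy in electronic energy between the minima at the two ends of the path at B3LYP-D3(BJ)/def2-SVP in the gas phase that comes to -22.1 kcal/mol. It also has a reaction energy in electronic energy between the minima at the two ends of the path at ωB97M-V/def2-TZVP//B3LYP-D3(BJ)/def2-SVP in the gas phase that comes to -32.6 kcal/mol. It also has a reaction energy in electronic energy between the separate, relaxed molecules of the two sides at ωB97M-V/def2-TZVP//B3LYP-D3(BJ)/def2-SVP in the gas phase that comes to -32.9 kcal/mol. The blind forecast of -21.0 kcal/mol for the reaction energy in electronic energy between the separate, relaxed molecules of the two sides at ωB97M-V/def2-TZVP//B3LYP-D3(BJ)/def2-SVP in the gas phase was 11.9 kcal/mol too high.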